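Question: which bonds change in the step `[CH2:8]=[O+:9][O-:1].O=C1CCC[CH:4]=[C:7]1F>>O=C1CCC[C@@H:4]2[CH2:8][O:9][O:1][C@:7]12F`, and how high is its barrier?

Two bonds have to be made, C8-C4 and O1-C7, and two double bonds are given up: C8-O9 drops to a single bond and C4-C7 drops to a single bond. No atom leaves either partner.

The chain `[CH2:8]=[O+:9][O-:1]` has three heavy atoms in a row. C8, a methylene end, is double-bonded to O9, which carries the formal positive charge, and O9 is singly bonded to O1, which carries the formal negative charge. The ring partner `O=C1CCC[CH:4]=[C:7]1F` is a six-membered cyclic ketone with three methylene groups in a row. Its double bond runs between C4, which bears one hydrogen, and C7, which bears the fluorine and stands next to the carbonyl carbon.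

The labels across the arrow give the connection. The carbon end of the chain, C8, goes to C4, and the oxygen end, O1, goes to C7, so the three atoms of the chain bridge the two ring carbons. The product `O=C1CCC[C@@H:4]2[CH2:8][O:9][O:1][C@:7]12F` holds a five-membered ring of C4, C8, O9, O1 and C7, fused to the six-membered ring at the shared pair C4 and C7. In that ring C8 is a methylene between C4 and O9, the two oxygens are joined by a single bond, and the formal charges of the chain are gone. C7 has four neighbours: O1, the fluorine, C4 and the carbonyl carbon. C4 keeps its hydrogen and is bonded to C8 as well. Both are stereocentres as drawn. The transition state of this step is exo.

What remains is the height of the barrier at this one saddle point.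

No structure was relaxed in a solvent: each number there rests on single points at the gas-phase geometries and is set against the gas phase; energies are electronic, at B3LYP-D3(BJ)/def2-SVP, the barrier counted from the complex of the two partners; 0.5 kcal/mol or less counts as about the same.

The calculation finds a barrier of 1.6 kcal/mol in the gas phase.

In the conductor-like model acetonitrile raises the barrier by 0.6 kcal/mol and toluene raises it by 0.3 kcal/mol: the second counts as about the same as in the gas phase.

The fluorine on C7 stands on both sides of the arrow as drawn.

In SMD acetonitrile raises the barrier by 0.2 kcal/mol and toluene leaves it unchanged to the tenth of a kcal/mol: both count as about the same as in the gas phase.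

The ketone carbonyl next to C7 also stands on both sides as drawn.

For each solvent the two continuum models, the conductor-like one and SMD, give barriers within 0.5 kcal/mol of each other.

By charge is meant the IAO charge.

The labelled atoms are, as drawn, C8, O9 and O1 of the chain and C4 and C7 of the cyclic ketone; at them C8-C4 and O1-C7 form, and C8-O9 and C4-C7 drop to single bonds.

Signs aside, the labelled atoms bear about as much charge at the transition state as at the reactant end of the path.

Take 100 steps computed alike whose labelled atoms bear about as much charge, signs aside, at the transition state: acetonitrile in the conductor-like model lowers the barrier in 54 of them, leaves it about the same in 33 and raises it in 13; this step is among the 13 with the higher barrier; in SMD acetonitrile leaves this step's barrier about the same.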